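In `CC(C)[C:1]#[N+:8][N-:3]/[C:2](C)=[N:9]/C1CC1>>CC(C)[c:1]1[n:9](C2CC2)[c:2](C)[n:3][n:8]1`, an isopropyl group sits on C1, a methyl group on C2 and a cyclopropyl group on N9. C1 is triply bonded to N8, which carries a formal positive charge. N8 is joined to N3, which carries a formal negative charge. N3 is joined to C2, and C2 is double-bonded to N9. The open chain thus runs from C1 through N8, N3 and C2 to N9, with the isopropyl group at one end and the cyclopropyl group at the other.

What does the drawing ask of this chain? Its two ends join: one bond forms, C1-N9, and a ring closes. The new ring in `C[c:2]1[n:3][n:8][c:1](C(C)C)[n:9]1C1CC1` has five atoms, and both formal charges are gone. In the drawn product, C1-N8 drops to a double bond, C2-N9 drops to a single bond and N3-C2 rises to a double bond. As drawn, from left to right, this step is a ring closure of an N-imidoyl nitrile imine to a 4H-1,2,4-triazole.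

How high is the saddle point on the way to this ring? Energies here use the setting, unless another is named: electronic energy, ωB97M-V/def2-TZVP//B3LYP-D3(BJ)/def2-SVP, the gas phase, with a barrier measured from the reactant at its lowest located minimum. The ring closure faces a 3.7 kcal/mol barrier above the reactant at its lowest located minimum, in electronic energy at ωB97M-V/def2-TZVP//B3LYP-D3(BJ)/def2-SVP in the gas phase.

Is there another place to start the count? The reactant end of the path is a minimum of its own. From that zero, the ring closure faces a 3.8 kcal/mol barrier above the minimum at the reactant end of the path, in electronic energy at ωB97M-V/def2-TZVP//B3LYP-D3(BJ)/def2-SVP in the gas phase.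

What do other levels give for the same saddle point and the same minima? With the saddle point and the minima on both sides kept as optimised at B3LYP-D3(BJ)/def2-SVP, the barrier in electronic energy above the reactant at its lowest located minimum in the gas phase comes to 5.0 kcal/mol at B3LYP-D3(BJ)/def2-SVP, 4.8 kcal/mol at B3LYP-D3(BJ)/def2-TZVP, 5.2 kcal/mol at PBE0-D3(BJ)/def2-SVP, 4.8 kcal/mol at ωB97X-D/def2-SVP and 3.7 kcal/mol at ωB97M-V/def2-TZVP.

How far does each change of level move the barrier from the value at the level of the geometry? One change concerns the basis set: in electronic energy in the gas phase, the change from B3LYP-D3(BJ)/def2-SVP to B3LYP-D3(BJ)/def2-TZVP//B3LYP-D3(BJ)/def2-SVP moves the barrier, counted from the reactant at its lowest located minimum, by 0.2 kcal/mol: the two values count as about the same. A second concerns the functional: in electronic energy in the gas phase, the change from B3LYP-D3(BJ)/def2-SVP to PBE0-D3(BJ)/def2-SVP//B3LYP-D3(BJ)/def2-SVP moves the barrier, counted from the reactant at its lowest located minimum, by 0.2 kcal/mol: the two values count as about the same. A third concerns the functional as well: in electronic energy in the gas phase, the change from B3LYP-D3(BJ)/def2-SVP to ωB97X-D/def2-SVP//B3LYP-D3(BJ)/def2-SVP moves the barrier, counted from the reactant at its lowest located minimum, by 0.2 kcal/mol: the two values count as about the same.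

Where does the step lead, once the ring has closed? The ring closure has a reaction energy that comes to -50.0 kcal/mol between the minima at the two ends of the path, in electronic energy at B3LYP-D3(BJ)/def2-SVP in the gas phase. The step also has a reaction energy that comes to -57.7 kcal/mol between the minima at the two ends of the path, in electronic energy at ωB97M-V/def2-TZVP//B3LYP-D3(BJ)/def2-SVP in the gas phase.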